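I start with what sits on the reacting atoms. One partner is `[CH:2]#[N+:3][NH-:7]`. C2 carries one hydrogen and a triple bond to N3. N3 stands in the middle with a formal plus charge. N7 is the other end, with one hydrogen and a formal minus charge. The other partner is `CCO[CH:9]=[C:6](C)C`. C9 carries the ethoxy group and one hydrogen. C6 carries two methyl groups and no hydrogen. C6 and C9 share the double bond.

So the three-atom piece has two ends, and the double bond has two ends. I see two ways to match them. In one, C2-C6 forms and N7-C9 forms. That is the methyl-bearing carbon at carbon path: `[CH:2]#[N+:3][NH-:7].CCO[CH:9]=[C:6](C)C>>CCO[C@@H:9]1[NH:7][N:3]=[CH:2][C:6]1(C)C`. In the other, C2-C9 forms and N7-C6 forms. That is the methyl-bearing carbon at nitrogen path: `[CH:2]#[N+:3][NH-:7].CCO[CH:9]=[C:6](C)C>>CCO[C@@H:9]1[CH:2]=[N:3][NH:7][C:6]1(C)C`. Two bonds form on each path, and each product holds a ring of five atoms. The ethoxy group stays on C9 in both products. What differs is the neighbour of C9 in the ring: N7 on one path, C2 on the other.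

What would the structures alone lead one to expect? The forecaster reasoned that C2 would be the electrophilic end of the dipole and that N7 would be the nucleophilic, anionic end. It reasoned that the ethoxy group would polarize the double bond and leave C6 as the electron-rich carbon and C9 as the electron-poor one. The forecaster thought that C2 should pair with C6 and N7 with C9. The forecaster argued that the two methyl groups on C6 would count against C2 there. The forecaster judged that the electronic preference would outweigh them and that they would erode it in part. The forecaster expected that the methyl-bearing carbon at carbon path would have the lower barrier. It guessed a size for the gap as well.

Unless something else is named, an energy here is an electronic energy at ωB97M-V/def2-TZVP on geometries from B3LYP-D3(BJ)/def2-SVP in the gas phase and a barrier is counted from the separated molecules. The blind forecast that the methyl-bearing carbon at carbon path would have the lower barrier holds: the barrier in electronic energy above the separated molecules at ωB97M-V/def2-TZVP//B3LYP-D3(BJ)/def2-SVP in the gas phase on the methyl-bearing carbon at carbon path, 9.3 kcal/mol, is lower than that on the methyl-bearing carbon at nitrogen path, 12.6 kcal/mol. On the size of the gap, the blind forecast of 3.0 kcal/mol for the gap by which the methyl-bearing carbon at carbon path would lie below the other, both barriers taken in electronic energy above the separated molecules at ωB97M-V/def2-TZVP//B3LYP-D3(BJ)/def2-SVP in the gas phase, came out 0.3 kcal/mol too small, which counts as a hit.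

Now I walk each path up to its transition state. On each path the reacting atoms form a ring of five atoms there. I fix one convention before I judge any bond: the bond orders are of Wiberg's kind, in the IAO basis, at B3LYP-D3(BJ)/def2-SVP.

I begin on the side where C2 meets C6. The calculation has 2.14 Å for C2-C6 and 2.71 Å for N7-C9 at the transition state of the methyl-bearing carbon at carbon path. At the transition state of the methyl-bearing carbon at carbon path, C2-C6 is further along than N7-C9. I note a synchronicity of 0.59 at the transition state of the methyl-bearing carbon at carbon path. I also note that the two forming bonds have made 24% of their change in bond order on average at the transition state of the methyl-bearing carbon at carbon path.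

Now the side where C2 meets C9. The optimised structure has 2.35 Å for C2-C9 and 2.33 Å for N7-C6 at the transition state of the methyl-bearing carbon at nitrogen path. C2-C9 and N7-C6 are about equally far along at the transition state of the methyl-bearing carbon at nitrogen path. I note a synchronicity of 0.94 at the transition state of the methyl-bearing carbon at nitrogen path. I also note that the two forming bonds have made 26% of their change in bond order on average at the transition state of the methyl-bearing carbon at nitrogen path.

Where do the two transition states stand on their paths? The transition state is early in both paths. How far have the forming bonds come, side by side? The mean share of their change in bond order that the two forming bonds have made at the transition state of the methyl-bearing carbon at carbon path, 24%, and that at the transition state of the methyl-bearing carbon at nitrogen path, 26%, are about the same. And how evenly do they share the work? The synchronicity at the transition state of the methyl-bearing carbon at carbon path, 0.59, is smaller than that at the transition state of the methyl-bearing carbon at nitrogen path, 0.94.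

I put the two paths against each other now. The methyl-bearing carbon at carbon path is favoured over the methyl-bearing carbon at nitrogen path, of the paths computed. In the calculation, the barrier in electronic energy above the separated molecules at ωB97M-V/def2-TZVP//B3LYP-D3(BJ)/def2-SVP in the gas phase of the methyl-bearing carbon at nitrogen path lies 3.3 kcal/mol above that of the methyl-bearing carbon at carbon path.

What about the two products? The reaction energy in electronic energy between the separate, relaxed molecules of the two sides at ωB97M-V/def2-TZVP//B3LYP-D3(BJ)/def2-SVP in the gas phase on the methyl-bearing carbon at nitrogen path, -65.9 kcal/mol, is higher than that on the methyl-bearing carbon at carbon path, -68.5 kcal/mol.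

One more pair of barriers remains. The barrier in electronic energy above the separated molecules at B3LYP-D3(BJ)/def2-SVP in the gas phase on the methyl-bearing carbon at nitrogen path, 8.6 kcal/mol, is higher than that on the methyl-bearing carbon at carbon path, 4.9 kcal/mol.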